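Which groups sit on the reacting atoms? You can read them straight off the drawing: `CO[C:5]([O:4][CH2:1][C:8](OC(F)(F)F)=[CH2:3])=[S:7]>>CO[C:5](=[O:4])[S:7][CH2:3][C:8](OC(F)(F)F)=[CH2:1]`. The step drawn here, read from left to right, is a [3,3] rearrangement of an O-allylic thiono compound to the S-allylic thiolo compound, drawn as one step. Start on the left, with C5. What does it carry? It holds a methoxy group, a double bond to S7 and a single bond to O4. O4 is bonded to the methylene carbon C1, and C1 is attached to C8. C8 bears a trifluoromethoxy group, whose oxygen links three fluorines on one carbon to the chain, and a double bond to C3, a methylene end with two hydrogens. Now turn to the right-hand side: what do you find there? C5 is a carbonyl carbon, with its double bond to O4 and a single bond to S7. S7 is bonded to the methylene carbon C3, C3 is attached to C8, and C1 is the methylene end of this molecule. Which bonds differ between the two sides? S7-C3 forms, and O4-C1 breaks. C5-O4 rises to a double bond, and S7-C5 drops to a single bond. C1-C8 rises to a double bond, and C8-C3 drops to a single bond. Only the level of the energy changes: the geometries are those of B3LYP-D3(BJ)/def2-SVP; all energies are electronic energies in the gas phase; reaction energies are differences between the reactant and the product, each at its lowest located minimum. This step's reaction energy is -19.9 kcal/mol at M06-2X/def2-TZVP and -21.2 kcal/mol at ωB97M-V/def2-TZVP: the reaction energy shifts by -1.3 kcal/mol. For this class (344 counted steps), the shift has its median at -1.4 kcal/mol; -1.8 kcal/mol to -1.1 kcal/mol holds eight of ten; among those counted, this step lies inside that span. For a further step of this class, take 1.4 kcal/mol off its reaction energy at M06-2X/def2-TZVP to estimate the one at ωB97M-V/def2-TZVP, with a margin of 0.4 kcal/mol (how far the span above reaches from its median); the margin is on the shift between the two levels alone, not on how accurate either level is. For this step the rule yields -19.9 kcal/mol less 1.4 kcal/mol, that is -21.3 kcal/mol; the calculation at ωB97M-V/def2-TZVP has -21.2 kcal/mol, 0.1 kcal/mol away, inside the margin.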